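The bonds to make and break in `C[c:1]1[n:3][n:9][n:2](-c2cc(F)cc(F)c2)[n:4]1>>C[C:1]#[N+:4][N-:2]c1cc(F)cc(F)c1.[N:3]#[N:9]`: none to make, C1-N3 and N2-N9 to break. The step drawn here, read from left to right, is a loss of dinitrogen from a 2-substituted tetrazole to a nitrile imine. The tetrazole is a five-membered ring of one carbon and four nitrogens, running C1, N3, N9, N2, N4 and back to C1. C1 carries a methyl group. N2 carries the aryl group, a phenyl ring with a fluorine at each of its two meta positions. N3, N9 and N4 carry no substituent. N3 and N9, neighbours in the ring, leave as the dinitrogen `[N:3]#[N:9]`, where N9-N3 is drawn as a triple bond. The other product is the open chain `C[C:1]#[N+:4][N-:2]c1cc(F)cc(F)c1`, in which C1 is triply bonded to N4 and N4 singly bonded to N2. N4 bears a formal positive charge and N2 a formal negative charge, while the tetrazole is drawn with no formal charges. One level serves throughout, B3LYP-D3(BJ)/def2-SVP, and the energies are electronic; each barrier stands above the reactant at its lowest located minimum; every structure stays as optimised in the gas phase; a solvent model changes the energy alone. The barrier of this step is 37.6 kcal/mol in the gas phase, 38.2 kcal/mol in a conductor-like polarizable continuum model of acetonitrile, and the shift is +0.6 kcal/mol. Across the 274 steps counted in this class, the median of the shifts is +3.0 kcal/mol, and +1.0 kcal/mol to +3.6 kcal/mol is the span of eight in ten; this step is one of the counted; it lies below that span. When a further step of the class is taken up, the barrier in the gas phase plus 3.0 kcal/mol serves as the estimate of the one in the conductor-like model of acetonitrile, in most cases within 2.0 kcal/mol, the farthest that the span runs from its median; what the margin covers is the shift's spread among the counted steps, not a model's error; at 2.0 kcal/mol the margin is over half of the median's 3.0 kcal/mol: the rule says which way the barrier shifts rather than how far. Worked through for this step, 37.6 kcal/mol plus 3.0 kcal/mol equals 40.6 kcal/mol; the calculation in the conductor-like model of acetonitrile gives 38.2 kcal/mol; the two lie 2.4 kcal/mol apart, outside the margin; had nothing been added, only 0.6 kcal/mol would lie between the two: this step is served better without the rule.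

How often such an estimate holds was counted on some computed cases of the class; for further cases it may hold less often.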